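Which number is the barrier of this shift, when one saddle point can be quoted in several ways?

Start with what the drawing shows: `C[C@@:5]1([CH:6]=O)[CH:7]=[CH:8][CH:9]=[C:2]1c1ncco1>>C[C:5]1=[CH:7][CH:8]=[CH:9][C@:2]1(c1ncco1)[CH:6]=O`. The ring of the reactant has five carbon atoms. C5 is a ring carbon with two groups on it, a methyl group and the formyl group, whose carbon is C6. C2 carries the oxazole ring and is joined to C9 by a double bond, and the other ring double bond lies between C7 and C8. C2 and C5 are bonded to each other, so the carbon that receives the formyl group is the direct neighbour of the carbon that bears it. C6-C5 breaks and C6-C2 forms. C5-C7 and C9-C8 each rise to a double bond, while C2-C9 and C8-C7 each drop to a single bond. On the right of the drawing, C5 keeps the methyl group and C2 bears both the oxazole ring and the formyl group.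

The step drawn here, read from left to right, is a [1,5]-sigmatropic shift of an acyl group around a cyclopentadiene ring.

Three questions are open. How high is the climb to the saddle point? From which point is that climb counted? What happens to the number when the structures stay and the level of theory changes?

The setting, unless another is named: electronic energy, ωB97M-V/def2-TZVP//B3LYP-D3(BJ)/def2-SVP, the gas phase, with a barrier measured from the reactant at its lowest located minimum.

For the passage of the formyl group from C5 to C2, the calculation gives a 16.9 kcal/mol barrier in electronic energy above the reactant at its lowest located minimum at ωB97M-V/def2-TZVP//B3LYP-D3(BJ)/def2-SVP in the gas phase.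

Now the starting point of the count. A second zero is the minimum in which the path itself ends on the reactant side. Counting from it, the calculation arrives at a 16.9 kcal/mol barrier in electronic energy above the minimum at the reactant end of the path at ωB97M-V/def2-TZVP//B3LYP-D3(BJ)/def2-SVP in the gas phase.

Next, keep the geometries and vary the level. One set of structures, the saddle point and the minima on both sides as optimised at B3LYP-D3(BJ)/def2-SVP, gives a barrier in electronic energy above the reactant at its lowest located minimum in the gas phase of 17.3 kcal/mol at B3LYP-D3(BJ)/def2-SVP, 17.7 kcal/mol at B3LYP-D3(BJ)/6-31G(d), 16.1 kcal/mol at M06-2X/6-311+G(d,p), 15.3 kcal/mol at PBE0-D3(BJ)/def2-SVP and 16.9 kcal/mol at ωB97M-V/def2-TZVP.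

Three shifts against the level that made the geometries come next. From B3LYP-D3(BJ)/def2-SVP to B3LYP-D3(BJ)/6-31G(d)//B3LYP-D3(BJ)/def2-SVP the barrier, counted from the reactant at its lowest located minimum, moves by 0.4 kcal/mol: the two values count as about the same; both barriers are in electronic energy in the gas phase. Then, from B3LYP-D3(BJ)/def2-SVP to M06-2X/6-311+G(d,p)//B3LYP-D3(BJ)/def2-SVP the barrier, counted from the reactant at its lowest located minimum, falls by 1.2 kcal/mol; both barriers are in electronic energy in the gas phase. Finally, from B3LYP-D3(BJ)/def2-SVP to PBE0-D3(BJ)/def2-SVP//B3LYP-D3(BJ)/def2-SVP the barrier, counted from the reactant at its lowest located minimum, falls by 2.0 kcal/mol; both barriers are in electronic energy in the gas phase.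

The step leads to the product `CC1=CC=C[C@@]1(C=O)c1ncco1`.

The step has a 6.3 kcal/mol reaction energy in electronic energy between the minima at the two ends of the path at B3LYP-D3(BJ)/def2-SVP in the gas phase.

The path shows a 4.2 kcal/mol reaction energy in electronic energy between the minima at the two ends of the path at ωB97M-V/def2-TZVP//B3LYP-D3(BJ)/def2-SVP in the gas phase.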